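`COc1cccc([C:7]2=[C:5](C(F)(F)F)[CH2:3][C:1](=[O:8])[CH2:2]2)c1>>COc1cccc([C:7]([C:5](C(F)(F)F)=[CH2:3])=[CH2:2])c1.[C-:1]#[O+:8]`

`CCC[C:7]1=[C:5](C(F)(F)F)[CH2:3][C:1](=[O:8])[CH2:2]1>>CCC[C:7]([C:5](C(F)(F)F)=[CH2:3])=[CH2:2].[C-:1]#[O+:8]`

Read from left to right, both reactions drawn here are of one class: each is a cheletropic loss of carbon monoxide from a cyclic ketone to a diene.

What stays the same in the 3-methoxyphenyl member and the propyl member is the core: a five-membered carbon ring with a ketone in it and a trifluoromethyl group on the ring. C1 is the ketone carbon and carries O8. C2 and C3 are the methylene carbons on either side of C1. C5 and C7 are joined by the ring's carbon-carbon double bond, and the trifluoromethyl group sits on C5.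

The same changes run in both reactions. Two bonds break, C3-C1 and C2-C1, and no bond forms between atoms that were apart. C1 and O8 leave the ring as carbon monoxide, one of the two products, and C1-O8 rises to a triple bond. In the other product, C3-C5 rises to a double bond, C7-C2 rises to a double bond, and C5-C7 drops to a single bond. That product is an open-chain diene with methylene ends at C2 and C3.

The one group that changes sits on C7. In the 3-methoxyphenyl member it is a phenyl ring with a methoxy group meta to C7. In the propyl member it is a straight chain of three carbons. C7 keeps all its neighbours and loses no bond outright. It stands next to C2, which loses its bond to C1.

Every barrier below is an electronic energy at B3LYP-D3(BJ)/def2-SVP; the geometries come from the gas phase for both media; for either member a barrier is the height above the reactant at its lowest located minimum; a gap is called only where it is larger than 1.0 kcal/mol.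

In the gas phase the calculation gives 55.9 kcal/mol for the 3-methoxyphenyl member and 54.7 kcal/mol for the propyl member: the two lie 1.2 kcal/mol apart, and the propyl member has the lower barrier.

The barriers in a conductor-like polarizable continuum model of toluene are 57.0 kcal/mol for the 3-methoxyphenyl member and 56.1 kcal/mol for the propyl member; with 0.9 kcal/mol between the two, the barriers are too close to call.

With the change of medium the 3-methoxyphenyl member's barrier moves by +1.1 kcal/mol and the propyl member's by +1.4 kcal/mol; the gap between the two, counted as the propyl member's barrier less the 3-methoxyphenyl member's, changes from -1.2 kcal/mol to -0.9 kcal/mol, by 0.3 kcal/mol.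

Over 320 counted pairs, made of 264 reactions of this class, the median size of a barrier's move is 1.1 kcal/mol, that of a gap's move 0.1 kcal/mol; 0.3 kcal/mol or less is the move of eight gaps in ten; among the 131 pairs with a called gap in the gas phase the order is the same in the conductor-like model of toluene for 122, the other way round for none and too close to call for 9; this pair is one of those counted.

For a further pair of this class, the gap in the conductor-like model of toluene is estimated as the gap in the gas phase, plus or minus 0.3 kcal/mol in eight cases of ten; a single barrier is another matter: its median move, 1.1 kcal/mol, is at least twice the gap's, 0.1 kcal/mol; none of these numbers says how accurate the continuum model is.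

With 0.3 kcal/mol, the move of this pair's gap lies within the allowance of 0.3 kcal/mol; the pair's order, called in the gas phase, comes too close to call in the conductor-like model of toluene.

How often such an estimate holds was counted on some computed cases of the class; for further cases it may hold less often.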